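All three paths start from the same two molecules, the azide `COC(=O)[N:5]=[N+:1]=[N-:4]` and `C=CCN1C(=O)C=CC1=O`. In each of them the two outer nitrogens of the azide, N5 and N4, take up the two carbons of one carbon-carbon double bond, N1 stays between them, and a five-membered ring closes. N5 carries the methoxycarbonyl group in every product, and on every path the reacting atoms form a ring of five atoms at the transition state.

The paths part at the second molecule, which holds two such double bonds: one in its five-membered imide ring, one in its allyl group. Path 3 uses the ring: `COC(=O)[N:5]=[N+:1]=[N-:4].C=CCN1C(=O)[CH:6]=[CH:3]C1=O>>C=CCN1C(=O)[C@H:6]2[N:5](C(=O)OC)[N:1]=[N:4][C@H:3]2C1=O`. N5-C6 and N4-C3 form, and C6-C3 and N5-N1 drop to single bonds. Path 2 and path 1 both use the allyl group, in opposite orientations. On path 2, `COC(=O)[N:5]=[N+:1]=[N-:4].O=C1C=CC(=O)N1C[CH:8]=[CH2:9]>>COC(=O)[N:5]1[N:1]=[N:4][CH2:9][C@H:8]1CN1C(=O)C=CC1=O`, N5-C8 and N4-C9 form, with N5 on the inner carbon C8, the one bearing the methylene link to the ring nitrogen. On path 1, `COC(=O)[N:5]=[N+:1]=[N-:4].O=C1C=CC(=O)N1C[CH:8]=[CH2:9]>>COC(=O)[N:5]1[N:1]=[N:4][C@H:8](CN2C(=O)C=CC2=O)[CH2:9]1`, N5-C9 and N4-C8 form, with N5 on the terminal carbon C9. On both of these, C8-C9 and N5-N1 drop to single bonds.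

Three questions stand open. How far has each path come at its transition state? What barrier does each path have? What sets the three transition states apart?

The bond orders are of Wiberg's kind, in the IAO basis, at B3LYP-D3(BJ)/def2-SVP. Path 3 comes first, with its forming bonds on the ring carbons. N5-C6 stands at 39% of its change in bond order at the transition state of path 3, and N4-C3 stands at 37% of its change in bond order. The two forming bonds have made 38% of their change in bond order on average.

The allyl group on path 2 comes next. N5-C8 stands at 30% of its change in bond order at the transition state of path 2, and N4-C9 stands at 39% of its change in bond order. The two forming bonds have made 34% of their change in bond order on average.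

Path 1 joins the same two carbons the opposite way round. N5-C9 stands at 33% of its change in bond order at the transition state of path 1, and N4-C8 stands at 35% of its change in bond order. The two forming bonds have made 34% of their change in bond order on average.

With the bonds in view, the barriers can be taken up. Here the level is ωB97M-V/def2-TZVP//B3LYP-D3(BJ)/def2-SVP in the gas phase, energies are told in electronic energy and a barrier is measured from the separated molecules, save where something else is named. In rising order of the barrier in electronic energy above the separated molecules at ωB97M-V/def2-TZVP//B3LYP-D3(BJ)/def2-SVP in the gas phase: path 2, 16.8 kcal/mol; path 3, 18.3 kcal/mol; path 1, 20.2 kcal/mol.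

How do the paths stand against each other? Path 2 is favoured over path 3, of the paths computed, and the barrier in electronic energy above the separated molecules at ωB97M-V/def2-TZVP//B3LYP-D3(BJ)/def2-SVP in the gas phase of path 3 lies 1.5 kcal/mol above that of path 2. For the two orientations on the allyl group, the barrier in electronic energy above the separated molecules at ωB97M-V/def2-TZVP//B3LYP-D3(BJ)/def2-SVP in the gas phase of path 1 lies 3.4 kcal/mol above that of path 2.

What separates the transition states in the way the two new bonds grow? In rising order of the synchronicity at the transition state: path 2, 0.88; path 1, 0.97, and path 3, 0.98, about the same. For path 3 on its own, N5-C6 and N4-C3 are about equally far along at the transition state of path 3.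

Where do the transition states stand on the way from the two molecules to the new ring? The transition state is early in all three paths.

Now the reaction energies. In rising order of the reaction energy in electronic energy between the separate, relaxed molecules of the two sides at ωB97M-V/def2-TZVP//B3LYP-D3(BJ)/def2-SVP in the gas phase: path 2, -34.3 kcal/mol; path 1, -32.3 kcal/mol; path 3, -27.6 kcal/mol. Does the reaction energy go along with the barrier here? Among the three paths, in two of the three pairs that differ in both, the lower barrier in electronic energy above the separated molecules at ωB97M-V/def2-TZVP//B3LYP-D3(BJ)/def2-SVP in the gas phase goes with the lower reaction energy between the separate, relaxed molecules of the two sides, in the other one with the higher: the two do not go one way together.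

Now to the barriers from the method used for the geometries. The calculation comes to a barrier of 10.6 kcal/mol in electronic energy above the separated molecules at B3LYP-D3(BJ)/def2-SVP in the gas phase on path 3. For the allyl group it shows a barrier of 9.1 kcal/mol in electronic energy above the separated molecules at B3LYP-D3(BJ)/def2-SVP in the gas phase on path 2. The opposite orientation has a barrier of 12.6 kcal/mol in electronic energy above the separated molecules at B3LYP-D3(BJ)/def2-SVP in the gas phase on path 1.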